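What can be read off the structures before any number is asked for? The reactant is `CC[C@@](C)(N)ON`, with labels `C[C@:8](N)([O:1]N)[CH2:4][CH3:2]`. C8 is a fully substituted carbon. It bears a methyl group, an amino group, the aminooxy group through O1, and the ethyl group, whose methylene carbon is C4 and whose terminal methyl carbon is C2. The product is `C[C:8]([CH3:2])(N)[CH2:4][O:1]N`. There C2 sits on C8 and O1 sits on C4, so the two groups have swapped places on neighbouring carbons. C8-O1 breaks and C4-C2 breaks; C8-C2 forms and C4-O1 forms. The reacting atoms form a ring of four atoms at the transition state.

What would one expect from this picture alone? The forecaster reasoned that the amino group on C8 would steady a carbon that is giving up its oxygen. It thought that the lone pairs of O1 could reach for C4 while O1 is still attached to C8. The methyl carbon C2 was expected to be a poor bridge between two carbons, and the forecaster judged that C4 would release it reluctantly since C4 has no helping substituent of its own. The forecaster concluded that C8-O1 would change before C4-C2, and that the path would run in two stages over one saddle point. It reasoned that two sigma bonds partly broken at once in a four-centre arrangement should be costly, and that the missing solvation should add to the cost. The saddle point was expected to be central, since one migration should be largely done while the other would be just starting.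

Two conventions have to be fixed before any figure means something. On the energies: unless something else is named, an energy here is an electronic energy at B3LYP-D3(BJ)/def2-SVP in the gas phase, and a barrier is counted from the minimum at the reactant end of the path. On the bonds: by bond order is meant the Wiberg bond order in the IAO basis.

Where do the four bonds stand near the start of the stretch, and what has that cost? In the calculation, 25% into the stretch of the path in which the bonds change, the electronic energy at B3LYP-D3(BJ)/def2-SVP in the gas phase stands at 33.0 kcal/mol above the minimum at the reactant end of the path; C8-C2 is 2.48 Å long (bond order 0.01), C4-O1 is 2.50 Å long (0.01), C4-C2 is 1.53 Å long (1.00), C8-O1 is 2.14 Å long (0.47).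

Which bond of the four moves at which place? C8-O1 reaches half of its change at 27% of the stretch of the path in which the bonds change. C4-C2 reaches half of its change at 65% of that stretch. On the sequence of these two breaking bonds, the blind forecast that C8-O1 would change before C4-C2 along the path holds: along the path C8-O1 changes before C4-C2. For the two bonds that form, C4-O1 reaches half of its change at 74% of the stretch of the path in which the bonds change, and C8-C2 reaches half of its change at 77% of that stretch.

Is there a pause anywhere on the way? The blind forecast that the path would run in two stages does not hold: the path runs in one stage.

Where is the top of the path? The computed path shows that the transition state lies at 68% of the stretch of the path in which the bonds change. As to its character, the blind forecast that the transition state would be central holds: judged by how far the bond changes have come, the transition state is central.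

How high is that top? The path's own level yields a barrier in electronic energy above the minimum at the reactant end of the path at B3LYP-D3(BJ)/def2-SVP in the gas phase that comes to 87.5 kcal/mol. A single-point energy on the same geometries gives a barrier in electronic energy above the minimum at the reactant end of the path at ωB97M-V/def2-TZVP//B3LYP-D3(BJ)/def2-SVP in the gas phase that comes to 93.0 kcal/mol. Regarding the height, the blind forecast of 58.0 kcal/mol for the barrier in electronic energy above the minimum at the reactant end of the path at B3LYP-D3(BJ)/def2-SVP in the gas phase came out 29.5 kcal/mol too low.

What remains to be looked at is the product end: the contacts of C2 with C8 and of O1 with C4, and the energy that is still stored there. Close to the end of the stretch, 98% into the stretch of the path in which the bonds change, the electronic energy at B3LYP-D3(BJ)/def2-SVP in the gas phase stands at 39.0 kcal/mol above the minimum at the reactant end of the path; C8-C2 is 1.90 Å long (bond order 0.83), C4-O1 is 1.49 Å long (0.90), C4-C2 is 2.44 Å long (0.02), C8-O1 is 2.52 Å long (0.03).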